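Student: In `COC(=O)C[N+:4](=[CH2:6])[O-:5].Fc1ccc([C:9]#[CH:1])cc1>>COC(=O)C[N:4]1[CH2:6][C:9](c2ccc(F)cc2)=[CH:1][O:5]1`, what happens when the 4-fluorophenyl group on C9 gives way to a dimethoxyboryl group, as in `COC(=O)C[N+:4](=[CH2:6])[O-:5].COB(OC)[C:9]#[CH:1]>>COB(OC)[C:9]1=[CH:1][O:5][N:4](CC(=O)OC)[CH2:6]1`?

Tutor: Two bonds have to form, C6-C9 and O5-C1, and no bond is drawn as breaking. Two drawn bonds do change, though. C6-N4 drops to a single bond, and C9-C1 goes from a triple bond to a double bond. The product has a ring of five atoms: N4, C6, C9, C1 and O5.

Now look at what was changed. The partner `[CH2:6]=[N+:4]([O-:5])CC(=O)OC` is identical in both reactions, ester group included. What differs is the group on C9, and C9 is itself an atom that gains a bond, the new C6-C9. The group sits directly on a reacting atom, not next to one.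

That leaves three things to ask. How high is the barrier with each group? How far has C6-C9, the bond at the changed atom, come at the transition state, and how far has O5-C1? And where does each reaction end?

Start with the energies. The setting, unless another is named: electronic energy, ωB97M-V/def2-TZVP//B3LYP-D3(BJ)/def2-SVP, the gas phase, with a barrier measured from the separated molecules. With the two groups side by side, from the dimethoxyboryl member to the 4-fluorophenyl member the barrier in electronic energy above the separated molecules at ωB97M-V/def2-TZVP//B3LYP-D3(BJ)/def2-SVP in the gas phase goes up by 3.1 kcal/mol, from 8.8 kcal/mol to 11.9 kcal/mol.

Now for the transition state of each member, where the reacting atoms form a ring of five atoms. Bond orders are Wiberg bond orders in the IAO basis, at B3LYP-D3(BJ)/def2-SVP. Take C6-C9, the bond on the changed atom, and set it beside O5-C1 with the fluorinated ring in place: C6-C9 and O5-C1 are about equally far along at the transition state of the 4-fluorophenyl member. Ask the same of the other group: at the transition state of the dimethoxyboryl member, O5-C1 and C6-C9 are about equally far along. Comparing the progress of the bonds across the pair, the two members are about the same in the mean share of their change in bond order that the two forming bonds have made, the share of its change in bond order that C6-C9 has made, the share of its change in bond order that O5-C1 has made and the synchronicity, all at the transition state. As for the position on the path, the transition state is early in both members.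

Then the end of the step, the ring drawn above: the reaction energy in electronic energy between the separate, relaxed molecules of the two sides at ωB97M-V/def2-TZVP//B3LYP-D3(BJ)/def2-SVP in the gas phase for the 4-fluorophenyl member, -53.1 kcal/mol, is lower than that for the dimethoxyboryl member, -51.5 kcal/mol. The barrier can also be read a second way: the barrier in electronic energy above the separated molecules at B3LYP-D3(BJ)/def2-SVP in the gas phase for the 4-fluorophenyl member, 6.1 kcal/mol, is higher than that for the dimethoxyboryl member, 2.1 kcal/mol.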